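In `CN[CH:4]=[O:1].C[C:8](=O)[CH:6](C)[CH3:5]>>C[CH:6]=[CH2:5].CN[CH:4]([OH:1])[C:8](C)=O` the bonds C8-C4 and H5-O1 have to be made, and the bonds C6-C8 and C5-H5 have to be broken. In this step a carbon-carbon bond forms, a hydrogen-oxygen bond forms, a carbon-carbon bond breaks, a carbon-hydrogen bond breaks, a carbon-carbon single bond becomes a double bond and a carbon-oxygen double bond becomes a single bond; the steps of its class, steps that start from two molecules, taken from a public data set and computed anew, all share this pattern of bonds between the same elements. The class takes in which changing bonds share an atom and leaves out all else in a structure; in size the members go up to 10 non-hydrogen atoms. One molecule, `CN[CH:4]=[O:1]`, is a formamide with a methyl group on nitrogen. Its carbonyl carbon C4 carries one hydrogen, the methylamino nitrogen and, through a double bond, the oxygen O1. The other molecule, `C[C:8](=O)[CH:6](C)[CH3:5]`, is a ketone. Its carbonyl carbon C8 bears a methyl group and the carbonyl oxygen, and its remaining bond runs to C6, the branching carbon of an isopropyl group. C6 carries one hydrogen, a methyl group and C5. C5 is the second methyl carbon of that isopropyl group, and H5 is one of its three hydrogens. C6-C8 breaks, which detaches the acetyl group containing C8 from the isopropyl group, and the new bond C8-C4 attaches that acetyl group to the formamide carbon. C5-H5 breaks, and the new bond H5-O1 places H5 on the formamide oxygen. C4-O1 drops to a single bond, and C6-C5 rises to a double bond. At the saddle point the reacting atoms C4, O1, H5, C5, C6 and C8 form a ring of six atoms. One product is propene, `C[CH:6]=[CH2:5]`, with its new double bond between C6 and C5. The other is `CN[CH:4]([OH:1])[C:8](C)=O`, in which C4 now bears a hydroxy group made of O1 and the former H5 as well as the acetyl group.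
The two barriers told here count from the separated molecules; in this class two molecules meet at the saddle point; all at B3LYP-D3(BJ)/def2-SVP, geometries and harmonic frequencies too, as ideal gases at 298.15 K and 1 atm each. A Gibbs free energy of activation adds to the electronic barrier the changes in zero-point energy, thermal enthalpy and, times minus the temperature, entropy. +10.0 kcal/mol: that is the correction of this step, whose barrier is 79.9 kcal/mol in electronic energy and 89.9 kcal/mol in free energy. Taken alone the entropy term amounts to +13.7 kcal/mol; joining two freely moving molecules into one unit at the saddle point trades translation and rotation for vibration. +10.3 kcal/mol is the median correction over 48 of the class's steps, and +8.5 kcal/mol to +12.5 kcal/mol holds four in five of them; the step told here lies inside that range. Adding 10.3 kcal/mol to the electronic barrier of each of these steps gave the one in free energy to within 2.2 kcal/mol in at least four cases in five: the margin to keep. Tried on this step: 79.9 kcal/mol and 10.3 kcal/mol add up to 90.2 kcal/mol; the calculation gives 89.9 kcal/mol: 0.3 kcal/mol off, inside the margin. B3LYP-D3(BJ)/def2-SVP puts this step's electronic barrier too low: on the same geometries ωB97M-V/def2-TZVP gives 89.6 kcal/mol.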